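The reactant `[CH3:1][C@@H:6]1[CH:5]=[CH:2][C:3](=O)[O:7]1` is a five-membered ring. Its ring oxygen O7 is bonded on one side to C3, which carries a doubly bonded oxygen outside the ring, and on the other side to C6, which carries the methyl carbon C1 and one hydrogen. C6 is joined to C5, and C5 is doubly bonded to C2, which closes the ring at C3.

What must happen to reach `[CH3:1][C@@H:5]([CH:6]=[O:7])[CH:2]=[C:3]=O`? The ring opens where O7-C3 breaks. The methyl group leaves its carbon where C1-C6 breaks, and it arrives on the neighbouring carbon where C1-C5 forms. In the drawn product C6-O7 rises to a double bond, C3-C2 rises to a double bond, and C2-C5 drops to a single bond. The whole change, with labels, is `O=[C:3]1[O:7][C@H:6]([CH3:1])[CH:5]=[CH:2]1>>O=[C:3]=[CH:2][C@@H:5]([CH3:1])[CH:6]=[O:7]`. The reacting atoms form a ring of six at the transition state.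

What would one expect from the structures alone? The forecaster reasoned that the methyl group needs an electron-deficient carbon to move to. It reasoned that this deficiency at C5 would arise only once the ring bond to oxygen had loosened, so O7-C3 should stretch before C1 moves toward C5. The forecaster concluded that the saddle point would be reached only with the methyl group in flight, so the transition state should be late. It expected a path in two stages, ring opening with a shift of the double bond and then the completion of the methyl shift with the new carbonyl group. The forecaster argued that breaking two sigma bonds and creating a ketene should cost a great deal, and it expected alkyl shifts in neutral closed-shell molecules to be expensive in themselves.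

Two conventions come next. For the energies, energies are given in electronic energy at B3LYP-D3(BJ)/def2-SVP in the gas phase, unless something else is named, and a barrier is counted from the minimum at the reactant end of the path. For the bonds, bond orders are Wiberg bond orders in the IAO basis.

Where do the three sigma bonds stand at the start of the stretch? The things to look at are the distance from the methyl carbon to each of its two partners and the length of the ring bond at oxygen. The calculation gives that 1% into the stretch of the path in which the bonds change, the electronic energy at B3LYP-D3(BJ)/def2-SVP in the gas phase stands at 20.9 kcal/mol above the minimum at the reactant end of the path; C1-C5 is 2.26 Å long (bond order 0.04), C1-C6 is 1.63 Å long (0.93), O7-C3 is 1.41 Å long (0.98).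

Where does the top of the path lie? By the calculation, the transition state lies at 46% of the stretch of the path in which the bonds change. On the position: the blind forecast that the transition state would be late does not hold: judged by how far the bond changes have come, the transition state is central.

How do the breaking bonds compare at the top? The calculation finds that at the transition state, C1-C6 is further along than O7-C3. On the sequence: the blind forecast that O7-C3 would change before C1-C5 along the path stays open: the calculation does not settle it. On the shape of the path: the forecast that the path would run in two stages does not hold: along the path the bonds change in one stage.

What is left to look at near the product end? The same three distances tell where the methyl carbon has settled and how wide the ring has opened. The calculation gives that 99% into the stretch of the path in which the bonds change, the electronic energy at B3LYP-D3(BJ)/def2-SVP in the gas phase stands at 32.3 kcal/mol above the minimum at the reactant end of the path; C1-C5 is 1.56 Å long (bond order 0.95), C1-C6 is 2.32 Å long (0.04), O7-C3 is 2.14 Å long (0.15).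

How high is the climb? The calculation gives a barrier of 59.5 kcal/mol in electronic energy above the minimum at the reactant end of the path at B3LYP-D3(BJ)/def2-SVP in the gas phase. On the same geometries it gives a barrier of 61.3 kcal/mol in electronic energy above the minimum at the reactant end of the path at ωB97M-V/def2-TZVP//B3LYP-D3(BJ)/def2-SVP in the gas phase. On the height: the blind forecast of 62.0 kcal/mol for the barrier in electronic energy above the minimum at the reactant end of the path at B3LYP-D3(BJ)/def2-SVP in the gas phase came out 2.5 kcal/mol too high.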